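Start with what sits on the reacting atoms. In `Br[C:8]#[N+:7][O-:3]` the carbon C8 carries a bromine and is triply bonded to N7, which bears the positive formal charge; O3, at the other end, bears the negative one. In `Clc1ccc([CH:9]=[CH2:6])cc1` the alkene carbon C9 carries the para-chlorophenyl ring, while C6 is a plain methylene end with nothing but hydrogens on it.

The product `Clc1ccc([C@@H:9]2[C:8](Br)=[N:7][O:3][CH2:6]2)cc1` tells which ends meet. C8-C9 forms, joining the brominated carbon to the carbon that holds the aryl group. O3-C6 forms, tying the oxygen to the methylene end. C8-N7 drops to a double bond, and C9-C6 drops to a single bond. The outcome is a five-membered heterocycle with bromine on its carbon-nitrogen double bond and the aryl group on the neighbouring ring carbon, which is now a stereocentre.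

At the saddle point the reacting atoms O3, N7, C8, C9 and C6 form a ring of five atoms. That saddle point, and the minima on both sides of it, were optimised at B3LYP-D3(BJ)/def2-SVP in the gas phase; the other levels are single points on those structures.

For somebody who only wants to read a barrier out of a paper, the open questions are practical ones. How high is the climb from the two separate molecules to this saddle point? How far does the number differ once the same structures are re-evaluated at another level? And what does each of the other two levels do to it?

A word on conventions before any energy: what follows is electronic energy at B3LYP-D3(BJ)/def2-SVP in the gas phase wherever nothing else is named, with each barrier counted from the separated molecules.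

Take the shifts one level at a time. On these structures, going from B3LYP-D3(BJ)/def2-SVP to B3LYP-D3(BJ)/def2-TZVP//B3LYP-D3(BJ)/def2-SVP, in electronic energy in the gas phase, raises the barrier, counted from the separated molecules, by 1.7 kcal/mol. Next comes the third level, where going from B3LYP-D3(BJ)/def2-SVP to M06-2X/def2-TZVP//B3LYP-D3(BJ)/def2-SVP, in electronic energy in the gas phase, raises the barrier, counted from the separated molecules, by 7.9 kcal/mol.

Now the barriers themselves, in the same order of levels: keeping the structures of the saddle point and of the minima on both sides as B3LYP-D3(BJ)/def2-SVP gave them, the barrier in electronic energy above the separated molecules in the gas phase is 5.2 kcal/mol at B3LYP-D3(BJ)/def2-SVP, 6.9 kcal/mol at B3LYP-D3(BJ)/def2-TZVP and 13.1 kcal/mol at M06-2X/def2-TZVP.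

That leaves the energy of the whole step, from the two starting molecules to the ring compound. At the geometry's own level the calculation gives a reaction energy of -47.8 kcal/mol in electronic energy between the separate, relaxed molecules of the two sides at B3LYP-D3(BJ)/def2-SVP in the gas phase. With the same structures the second level yields a reaction energy of -44.7 kcal/mol in electronic energy between the separate, relaxed molecules of the two sides at B3LYP-D3(BJ)/def2-TZVP//B3LYP-D3(BJ)/def2-SVP in the gas phase. The third level comes out with a reaction energy of -51.4 kcal/mol in electronic energy between the separate, relaxed molecules of the two sides at M06-2X/def2-TZVP//B3LYP-D3(BJ)/def2-SVP in the gas phase.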